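Reading the drawing first: `N#Cc1ccc([C:6]#[N+:3][N-:7][C:10]2=[C:2]([CH3:9])CCC2)cc1>>N#Cc1ccc(/[CH:6]=[N:3]/[N:7]=[C:10]2/CCC[C:2]2=[CH2:9])cc1`. On the left, C6 carries a benzene ring with a cyano group para to it, and C6 is triple-bonded to N3, which bears the formal plus charge. N3 is bonded to N7, which bears the formal minus charge, and N7 is bonded to C10 of a five-membered all-carbon ring. C10 is double-bonded to its ring neighbour C2, and C2 carries the methyl group, C9, whose hydrogens include H9. Beyond C2, the ring closes back to C10 through three methylene carbons. C6 has no hydrogen on it as drawn, only the aryl ring and N3.

As drawn, from left to right, this step is a [1,6] shift of hydrogen from a methyl group, cis to the dipole on the far carbon of the vinyl group, to the nitrile carbon of an N-vinyl nitrile imine, giving an azine. This shift is one of two rival steps of this nitrile imine, and this calculation does not show it to beat the other, ring closure to a 4H-pyrazole.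

H9 is the atom that moves: the H9-C9 bond breaks and the H9-C6 bond forms. C9-C2 rises to a double bond, which leaves C9 as a methylene end outside the ring on C2. C2-C10 drops to a single bond and C10-N7 rises to a double bond, which gives C10 its new link to nitrogen. N3-C6 drops to a double bond, and C6 now bears the former H9 beside the aryl ring. Neither nitrogen carries a formal charge in the product.

Geometries from B3LYP-D3(BJ)/def2-SVP; on them electronic energies in the gas phase, barriers from the reactant at its lowest located minimum. The barrier of this step: 26.3 kcal/mol at B3LYP-D3(BJ)/def2-SVP; 26.1 kcal/mol at ωB97M-V/def2-TZVP; the move, -0.2 kcal/mol. That move has a median of +1.3 kcal/mol in its class (99 steps computed alike) and runs from -0.2 kcal/mol to +2.3 kcal/mol in eight of ten: this step lies at the lower edge of that span. The median move of the class, +1.3 kcal/mol, falls short of the allowance in size, so the allowance weighs more; the ωB97M-V/def2-TZVP barrier of a next step computed alike is estimated from its B3LYP-D3(BJ)/def2-SVP barrier by adding the class's median, and 1.5 kcal/mol is the allowance: it held in eight of ten or more of these steps. Before anything is added, this step's two barriers stand 0.2 kcal/mol apart; the median puts the sum at 27.6 kcal/mol, a distance of 1.5 kcal/mol: within the allowance; on this step the median added makes the miss larger, not smaller. The 99 steps counted include this step.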